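`CO[C:2]([C:6](C)=[CH2:7])=[CH2:1].FC(F)C[CH:4]=[O:3]`

Exam question: what does exchanging the methoxy group on C2 for an ethyl group do to the barrier of this ring closure and to its transition state?

The methoxy member is drawn as `CO[C:2]([C:6](C)=[CH2:7])=[CH2:1].FC(F)C[CH:4]=[O:3]>>CO[C:2]1=[C:6](C)[CH2:7][C@@H:4](CC(F)F)[O:3][CH2:1]1`, and the ethyl member starts from the diene `[CH2:7]=[C:6](C)[C:2](=[CH2:1])CC` and the same aldehyde `[O:3]=[CH:4]CC(F)F`. In both, C2 carries the varied group and C6 a methyl group, while the aldehyde carbon C4 carries the difluoroethyl chain. Two bonds form, C7-C4 and C1-O3, and they close a six-membered ring. C6-C2 rises to a double bond, while C7-C6, C2-C1 and C4-O3 each drop to a single bond. The varied group stands on C2, which takes part in neither new bond and is joined to C1, one end of the diene.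

From the structures one would expect the methoxy group to push its lone pair into the diene, and the forecaster reasoned that ethyl could give no comparable activation. That enhancement should fall mainly on C1, and the forecaster thought that C7 would get less of it on its way to the electrophilic C4. The forecaster concluded that the methoxy member would have the lower barrier and that this mismatch would trim the margin.

The level is ωB97M-V/def2-TZVP//B3LYP-D3(BJ)/def2-SVP in the gas phase, the energies are given in electronic energy and a barrier is counted from the separated molecules, unless something else is named. The blind forecast that the methoxy member would have the lower barrier does not hold: the barrier in electronic energy above the separated molecules at ωB97M-V/def2-TZVP//B3LYP-D3(BJ)/def2-SVP in the gas phase for the ethyl member, 23.0 kcal/mol, is lower than that for the methoxy member, 25.9 kcal/mol. As to the size, the blind forecast of 2.0 kcal/mol for the gap by which the methoxy member would lie below the other, both barriers taken in electronic energy above the separated molecules at ωB97M-V/def2-TZVP//B3LYP-D3(BJ)/def2-SVP in the gas phase, came out 4.9 kcal/mol too large. Read from one member to the other, the barrier in electronic energy above the separated molecules at ωB97M-V/def2-TZVP//B3LYP-D3(BJ)/def2-SVP in the gas phase of the ethyl member lies 2.9 kcal/mol below that of the methoxy member.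

Now the two transition states. Bond orders are Wiberg bond orders in the IAO basis and charges are IAO charges, at B3LYP-D3(BJ)/def2-SVP. The varied group stands next to C1. The bond to ask about next is C1-O3: C1-O3 at the transition state of the ethyl member, 2.11 Å, is shorter than that bond at the transition state of the methoxy member, 2.16 Å. At the other end of the diene stands C7-C4, where C7-C4 at the transition state of the ethyl member, 2.00 Å, is longer than that bond at the transition state of the methoxy member, 1.92 Å. Within each member the two new bonds differ in progress: at the transition state of the methoxy member, C1-O3 is less advanced than C7-C4, and at the transition state of the ethyl member, C1-O3 is less advanced than C7-C4. Along the path, the transition state is central in both members. On C1, the atom beside the varied group, the charge on C1 at the transition state of the methoxy member, -0.22 e, is more negative than that at the transition state of the ethyl member, -0.15 e. For the remaining reacting atoms, the two members are about the same in the charge on C7, the charge on C4 and the charge on O3, all at the transition state.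

At the end of the step, the reaction energy in electronic energy between the separate, relaxed molecules of the two sides at ωB97M-V/def2-TZVP//B3LYP-D3(BJ)/def2-SVP in the gas phase for the methoxy member, -26.2 kcal/mol, is higher than that for the ethyl member, -31.0 kcal/mol. For comparison, the barrier in electronic energy above the separated molecules at B3LYP-D3(BJ)/def2-SVP in the gas phase for the methoxy member, 19.9 kcal/mol, is higher than that for the ethyl member, 17.3 kcal/mol.

Which way does the C7-C4 distance at the transition state go with the barrier?

In this pair the lower barrier in electronic energy above the separated molecules at ωB97M-V/def2-TZVP//B3LYP-D3(BJ)/def2-SVP in the gas phase goes with the longer C7-C4 distance at the transition state.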